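I start at the reactant end of the path. Two molecules stand there, with none of the new bonds drawn yet. The reaction as drawn is `[CH:7]#[N+:4][NH-:2].COC[C:8](COC)=[O:6]>>COC[C:8]1(COC)[NH:2][N:4]=[CH:7][O:6]1`.

I read the left partner atom by atom. C7 carries one hydrogen and a triple bond to N4. N4 carries the formal plus charge and a single bond to N2. N2 carries one hydrogen and the formal minus charge. That is a chain of three heavy atoms, with C7 and N2 at its ends. Now the right partner. C8 is the carbonyl carbon, doubly bonded to O6, and it bears two methoxymethyl groups. Those two groups stay as they are on both sides of the arrow.

As drawn, from left to right, this step is a 1,3-dipolar cycloaddition of a nitrile imine to a carbonyl group.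

Now the product side. C7 ends up bonded to O6. N2 ends up bonded to C8. So the two ends of the chain close onto the two atoms of the carbonyl group, and a ring of five atoms stands on the right: C8, N2, N4, C7, O6. Two bonds form: C7-O6 and N2-C8. O6-C8 drops to a single bond. C7-N4 is triple on the left and double on the right. The formal charges on N4 and N2 are gone on the right, and N2 keeps its hydrogen.

Before I walk the path I fix my terms. What follows is electronic energy at B3LYP-D3(BJ)/def2-SVP in the gas phase wherever nothing else is named, with each barrier counted from the complex of the two partners. By bond order is meant the Wiberg bond order in the IAO basis. The path runs in one stage.

I look at the pairs C7, O6 and N2, C8 at the start of the stretch. 1% into the stretch of the path in which the bonds change, the electronic energy at B3LYP-D3(BJ)/def2-SVP in the gas phase stands at 3.5 kcal/mol above the complex of the two partners; C7-O6 is 2.79 Å long (bond order 0.03), N2-C8 is 2.51 Å long (0.08).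

Where does the transition state lie? The transition state lies at 48% of the stretch of the path in which the bonds change. How high does it stand? The calculation gives a barrier of 9.9 kcal/mol in electronic energy above the complex of the two partners at B3LYP-D3(BJ)/def2-SVP in the gas phase. Beside it I set a barrier of 7.9 kcal/mol in electronic energy above the complex of the two partners at ωB97M-V/def2-TZVP//B3LYP-D3(BJ)/def2-SVP in the gas phase. How far have the bond changes come there? Judged by how far the bond changes have come at the transition state, 28% on average (under 40% early, over 60% late), the transition state is early; the per cent of the stretch says where it lies on the way, which is another measure.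

I turn to C7-O6 and N2-C8 again, at the other edge of the stretch. 98% into the stretch of the path in which the bonds change, the electronic energy at B3LYP-D3(BJ)/def2-SVP in the gas phase stands at 38.7 kcal/mol below the complex of the two partners; C7-O6 is 1.48 Å long (bond order 0.95), N2-C8 is 1.53 Å long (0.93). The point at 98% of that stretch is not the path's end: its energy stands 6.9 kcal/mol above the minimum at the product end of the path. For the step as a whole I note a reaction energy of -45.6 kcal/mol in electronic energy between the minima at the two ends of the path at B3LYP-D3(BJ)/def2-SVP in the gas phase. On the same geometries the more reliable ωB97M-V/def2-TZVP gives this step a reaction energy of -55.0 kcal/mol.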